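`[CH3:3][OH:5].COc1cccc([C:9](C(F)F)=[O:8])c1>>[CH2:3]=[O:5].COc1cccc([C@H:9](C(F)F)[OH:8])c1`

`[CH3:3][OH:5].FC(F)[C:9](c1cccc(C(F)(F)F)c1)=[O:8]>>[CH2:3]=[O:5].FC(F)[C@H:9](c1cccc(C(F)(F)F)c1)[OH:8]`

The pair shown is made of two reactions of a single class: from left to right as drawn, an uncatalysed transfer of two hydrogens from an alcohol to a carbonyl group each time.

Both reactions have methanol on the left-hand side and formaldehyde on the right-hand side, and in both the bonds that change lie between the same named atoms. The other left-hand molecule is a ketone: its carbonyl carbon C9, double-bonded to O8, carries a difluoromethyl group and a substituted phenyl ring. The other right-hand molecule is the corresponding secondary alcohol, with C9 drawn as a stereocentre of one configuration. The right-hand side has two bonds that the left-hand side lacks: H3-C9 forms at the carbonyl carbon of the ketone, and H5-O8 forms at its oxygen. Two bonds of methanol are gone: H3-C3 breaks and O5-H5 breaks. C3-O5 rises to a double bond in formaldehyde, and C9-O8 drops to a single bond in the secondary alcohol. The one group that is changed is the ring substituent: a methoxy group in the 3-methoxyphenyl member, a trifluoromethyl group in the 3-(trifluoromethyl)phenyl member. It stands on the ring carbon meta to the one that bears C9, on the left-hand side and on the right-hand side alike. That places it on none of the atoms whose bonds change and next to none of them: two ring carbons lie between its point of attachment and C9.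

The reaction energies compared are electronic ones, from the single level B3LYP-D3(BJ)/def2-SVP; in the solvent model no structure is relaxed again: reactants and products stand as optimised in the gas phase; either member's reaction energy is a difference between the separate, relaxed molecules of the two sides: right-hand side less left-hand side; reaction energies are ranked with their signs, the more negative being the lower, and not ranked at 1.0 kcal/mol or less apart.

The reaction energies in the gas phase are 4.6 kcal/mol (the 3-methoxyphenyl member) and 3.1 kcal/mol (the 3-(trifluoromethyl)phenyl member), so that the 3-(trifluoromethyl)phenyl member lies 1.5 kcal/mol lower.

In a conductor-like polarizable continuum model of acetonitrile the 3-methoxyphenyl member shows a reaction energy of 4.2 kcal/mol, the 3-(trifluoromethyl)phenyl member one of 2.7 kcal/mol; the two differ by 1.5 kcal/mol, with the 3-(trifluoromethyl)phenyl member the lower.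

Run the 3-(trifluoromethyl)phenyl member's reaction forwards and the 3-methoxyphenyl member's backwards, on paper: the energy of that exchange is the 3-(trifluoromethyl)phenyl member's reaction energy less the 3-methoxyphenyl member's.

The 3-methoxyphenyl member's reaction energy shifts by -0.4 kcal/mol between the gas phase and the conductor-like model of acetonitrile; the 3-(trifluoromethyl)phenyl member's shifts by -0.4 kcal/mol; the difference is -1.5 kcal/mol both times: unchanged to the tenth.

For this class the count runs over 242 pairs, which draw on 215 reactions: this change of medium shifts a reaction energy by 0.8 kcal/mol and the difference within a pair by 0.5 kcal/mol, median sizes; in eight pairs out of ten the difference changes by at most 1.1 kcal/mol; 153 pairs can be ranked in the gas phase, and in the conductor-like model of acetonitrile the ranking is unchanged in 143, reversed in none and lost, as too close, in 10; that count includes this pair.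

Looking ahead to the next pair of this class, take the difference as it stands in the gas phase and use that value in the conductor-like model of acetonitrile: eight pairs out of ten stay within 1.1 kcal/mol; of the 153 ranked pairs the ranking survives in 143; single reaction energies are shifted more, but less than twice as much: 0.8 kcal/mol against 0.5 kcal/mol in the median; what is measured is the change of medium, not the error of the continuum model.

The rule holds exactly here: the difference is the same to the tenth at both settings; the ranking is the same both times: the 3-(trifluoromethyl)phenyl member lies lower in the gas phase and in the conductor-like model of acetonitrile.

How often such an estimate holds was counted on some computed cases of the class; for further cases it may hold less often.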